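The forecaster saw the structures, the bonds that change, the level and the medium, and it saw no number of the calculation. The step as drawn is `[CH2:8]=[CH2:3].CC1(C)C[C:7]1([O:4]C)[NH2:5]>>C[O:4][CH2:3][CH3:8].[H]/[N:5]=[C:7]1\CC1(C)C`. Partner A is `C[O:4][C:7]1([NH2:5])CC1(C)C`, which bears O4, N5, H5 and C7, and partner B is `[CH2:8]=[CH2:3]`, which bears C3 and C8. C7 lies in a three-membered ring and carries both the methoxy oxygen O4 and the amino nitrogen N5. Two bonds form, C3-O4 and C8-H5, and two break, N5-H5 and C7-O4. C7-N5 rises to a double bond and C3-C8 drops to a single bond, as the drawn products show. The reacting atoms C3, C8, H5, N5, C7 and O4 form a ring of six atoms at the transition state.

The forecaster reasoned that a carbon-oxygen bond to a cyclopropane carbon would resist stretching. The forecaster argued that oxygen would migrate poorly compared with hydrogen. The product imine would carry an exocyclic double bond on a three-membered ring, and the forecaster reasoned that product stability would not lower the barrier. The forecaster judged that these features would push the barrier up. Both partial carbon-oxygen bonds should be long at the transition state. The forecaster expected C7-O4 to be the shorter of the two because the cyclopropane carbon should hold onto oxygen until late. The forecaster concluded that the transition state would lie centrally between reactant and product.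

The energies come first. For all that follow, the level is ωB97M-V/def2-TZVP//B3LYP-D3(BJ)/def2-SVP in the gas phase and the energies are given in electronic energy, unless something else is named; a barrier is counted from the separated molecules. Between the two sides of the step, the calculation places a reaction energy of 7.7 kcal/mol in electronic energy between the separate, relaxed molecules of the two sides at ωB97M-V/def2-TZVP//B3LYP-D3(BJ)/def2-SVP in the gas phase. For the two distorted partners at the transition state, the 52.3 kcal/mol of electronic energy to distort partner A, the 22.2 kcal/mol of electronic energy to distort partner B and the electronic interaction energy of -16.1 kcal/mol between them add up to the barrier of 58.4 kcal/mol in electronic energy above the separated molecules at B3LYP-D3(BJ)/def2-SVP in the gas phase. Turning to the height of the barrier, keeping the structures of the saddle point and of the minima on both sides as B3LYP-D3(BJ)/def2-SVP gave them, the barrier in electronic energy above the separated molecules in the gas phase is 58.4 kcal/mol at B3LYP-D3(BJ)/def2-SVP, 68.3 kcal/mol at M06-2X/def2-TZVP and 67.1 kcal/mol at ωB97M-V/def2-TZVP. The blind forecast of 50.0 kcal/mol for the barrier in electronic energy above the separated molecules at ωB97M-V/def2-TZVP//B3LYP-D3(BJ)/def2-SVP in the gas phase was 17.1 kcal/mol too low.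

The geometry of the transition state is the next question, beginning with the oxygen on its way to C3. The path ends with a C3-O4 distance of 1.42 Å at the product end of the path, and the optimised transition state has a C3-O4 distance of 1.77 Å at the transition state. The forecast of 2.05 Å for C3-O4 was 0.28 Å too long. The bond that oxygen leaves is the counterpart of this one. The path begins with a C7-O4 distance of 1.41 Å at the reactant end of the path, and the transition state has a C7-O4 distance of 1.86 Å at the transition state. The forecast of 1.95 Å for C7-O4 was 0.09 Å too long, which counts as a hit. The guess that C7-O4 would be shorter than C3-O4 at the transition state did not hold. For the hydrogen in transit between nitrogen and carbon, the same structure has an N5-H5 distance of 1.27 Å and a C8-H5 distance of 1.44 Å.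

Lengths alone leave open how far each bond has come, and for that measure the charges are IAO charges and the bond orders are of Wiberg's kind, in the IAO basis, at B3LYP-D3(BJ)/def2-SVP. On the oxygen side of the ring stand a bond order of 0.56 for C3-O4 at the transition state and a bond order of 0.42 for C7-O4. On the hydrogen side stand a bond order of 0.48 for N5-H5 and a bond order of 0.41 for C8-H5. The two bonds that keep their atoms joined throughout show a bond order of 1.46 for C7-N5 and a bond order of 1.30 for C3-C8. Charge also moves between the partners: partner A has given up 0.08 e of charge at the transition state, and partner B has taken up 0.08 e of charge at the transition state. Within partner B, C3 goes from a charge of -0.28 e on C3 at the reactant end of the path to a charge of -0.05 e on C3 at the transition state. Its neighbour C8 goes from a charge of -0.28 e on C8 at the reactant end of the path to a charge of -0.53 e on C8 at the transition state.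

The course of the change remains. Along the path the bonds change in one stage. Along the path C3-O4 and C7-O4 change together, and along the path N5-H5 and C8-H5 change together. C3-O4 and C7-O4 are about equally far along at the transition state. The step has a synchronicity of 0.93 at the transition state. On average the four forming and breaking bonds stand at 51% of their change in bond order at the transition state. The blind forecast that the transition state would be central holds: the transition state is central.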